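What happens to this ring closure when the cyclobutyl group on the alkyne is swapped for a chlorine atom?

What stays the same in both reactions is the partner `O=C=C(F)F` and the end of the alkyne that carries the ethyl group, as the two drawings show: `O=[C:4]=[C:7](F)F.CC[C:3]#[C:9]C1CCC1>>CC[C:3]1=[C:9](C2CCC2)[C:7](F)(F)[C:4]1=O` and `O=[C:4]=[C:7](F)F.CC[C:3]#[C:9]Cl>>CC[C:3]1=[C:9](Cl)[C:7](F)(F)[C:4]1=O`. Let us read them slowly. In the partner, C4 carries the oxygen and C7 carries two fluorines, and these two carbons are joined by a double bond. In the alkyne, C3 carries the ethyl group and is joined to C9 by a triple bond. In both reactions C7-C9 forms and C4-C3 forms. The product in each drawing holds a four-membered ring. C7-C4 is drawn double in the partner and single in the product, and C3-C9 is drawn triple in the alkyne and double in the product.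

The one difference is the group on C9: a cyclobutyl ring in one member, a chlorine atom in the other. Notice where it stands. C9 is itself a reacting atom, the carbon at which C7-C9 forms, so the change sits directly on the reacting framework.

That leaves some open questions. What does the swap do to the barrier? What happens at the transition state to each forming bond, and to the charge on C9? Where does each step end?

Take the barrier to begin with. For the energies, energies are given in electronic energy at ωB97M-V/def2-TZVP//B3LYP-D3(BJ)/def2-SVP in the gas phase and a barrier is counted from the complex of the two partners, unless something else is named. From the cyclobutyl member to the chloro member the barrier in electronic energy above the complex of the two partners at ωB97M-V/def2-TZVP//B3LYP-D3(BJ)/def2-SVP in the gas phase goes up by 4.8 kcal/mol, from 5.9 kcal/mol to 10.7 kcal/mol.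

Now we can look inside each transition state, and here one more convention is needed: the charges are IAO charges and the bond orders are of Wiberg's kind, in the IAO basis, at B3LYP-D3(BJ)/def2-SVP. The group stands on C9. The next bond to ask about is C7-C9. In the calculation, C7-C9 at the transition state of the cyclobutyl member, 2.76 Å, is shorter than that bond at the transition state of the chloro member, 2.84 Å.

Then comes C4-C3, the bond at the other end of the old triple bond, along with the charges on the other reacting atoms. The two members are about the same in the C4-C3 distance, the charge on C7, the charge on C4 and the charge on C3, all at the transition state.

What about C9 itself, the atom that carries the group? The charge on C9 at the transition state of the chloro member, -0.07 e, is more negative than that at the transition state of the cyclobutyl member, 0.04 e.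

Within each member, which of the two new bonds has come further? C4-C3 is further along than C7-C9 at the transition state of the cyclobutyl member, and at the transition state of the chloro member, C7-C9 is less advanced than C4-C3.

And where along the path does the saddle point lie? The transition state is early in both members.

Where does each step end? Comparing the two products, the reaction energy in electronic energy between the minima at the two ends of the path at ωB97M-V/def2-TZVP//B3LYP-D3(BJ)/def2-SVP in the gas phase for the cyclobutyl member, -70.8 kcal/mol, is higher than that for the chloro member, -76.7 kcal/mol.

Does the C7-C9 distance at the transition state go along with the barrier here?

In this pair the lower barrier in electronic energy above the complex of the two partners at ωB97M-V/def2-TZVP//B3LYP-D3(BJ)/def2-SVP in the gas phase goes with the shorter C7-C9 distance at the transition state.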